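`C[CH:1]([CH3:4])[n:13]1[cH:7]n[cH:8][c:9]1-[c:12]1[cH:11]ccc[c:3]1[O:2]Cc1ccccc1`

Two aromatic rings sit on our board, an imidazole and a benzene, tied together by the single bond C9-C12, with an isopropyl group on the imidazole nitrogen N13 and a benzyloxy group on the benzene ring. `C[CH:1]([CH3:4])[n:13]1[cH:7]n[cH:8][c:9]1-[c:12]1[cH:11]ccc[c:3]1[O:2]Cc1ccccc1` We follow C9-C12, the bond the whole motion runs around. Both geometries and energies rest on OrbMol v2, a neural network potential. We keep our eyes on the atoms flanking that bond as the benzene ring swings. The step is the passage of two linked aromatic rings through a common plane. Of the four atoms beside the axis, C8 bears a hydrogen, N13 bears a branched alkyl carbon, C11 bears a hydrogen and C3 bears an ether oxygen. At the transition state N13 faces C11 and C8 faces C3. A second flat form, N13 beside C3, was left out.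

The forecaster, working from the drawing alone, picked out the passage in which the isopropyl group met only H11 and O2 met H8 as the easy one, and judged the opposite passage, with isopropyl pressing against benzyloxy, far worse. At the start the forecaster pictured strongly twisted rings, pushed out of plane by the branched group on N13 and by the ortho ether, with conjugation too weak to hold them flat. On the way to planarity, the isopropyl was thought to turn H1 inward toward the benzene ring and splay its methyl groups away toward C7, which made the contact between H1 and H11 the main cost. The forecaster reasoned that the outward splay of the five-membered ring, and further opening of the angles at C9, C12 and N13, softened that contact. On the far side, O2 near H8 was judged neutral or faintly attractive, with the ether staying in the plane of its ring and its benzyl pointing away from the link. Regained conjugation was counted as a further small help, and the forecaster settled on a moderate barrier.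

Now we turn to the calculation. At the start the twist about C9-C12 is about 60°, at the transition state 0°, at the end about 65°. For the twist at the start the guess came to 62°, about 2° too wide. C9-C12 runs from 1.47 Å through 1.48 Å in the transition state to 1.47 Å. The torsion angle N13-C9-C12-C3 is -179° in the transition state. Where N13 passes C11, the nearest approach is H1···H11 at 1.77 Å. Where C8 passes C3, H8···O2 closes to 2.13 Å at the saddle. C1-N13 turns as well on the way, and the torsion angle C4-C1-N13-C7 is 101° at the saddle. The potential imitates ωB97M-V with def2-TZVPD. We put the energies on the board next. Numbers mean gas-phase electronic energy, counted from the starting form. We read an 8.8 kcal/mol barrier. The path started from a single initial conformer. Counted from the start, the final form is 1.8 kcal/mol higher, which leaves 7.0 kcal/mol for the reverse step. The guess of 6.0 kcal/mol for the barrier proved 2.8 kcal/mol too low.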